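Study notes, one step, written for later me. The reaction as drawn: `C1COC(S[C:8]([O:5][CH2:2][CH:4]=[CH2:1])=[S:9])O1>>C1COC(S[C:8](=[O:5])[S:9][CH2:1][CH:4]=[CH2:2])O1`. On the left, C8 holds three atoms: S9 by a double bond, O5 by a single bond, and a second sulfur that ties it to a five-membered ring with two ring oxygens, attached at the ring carbon between them. O5 carries the allyl chain: C2 is the methylene next to oxygen, C4 the middle carbon, and C1 the methylene end of the alkene. On the right, the chain sits on S9, attached through C1, and C8 keeps the second sulfur and its ring.

Reading across: S9-C1 forms and O5-C2 breaks. C8-O5 rises to a double bond, S9-C8 drops to a single bond, C2-C4 rises to a double bond, and C4-C1 drops to a single bond.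

The step drawn here, read from left to right, is a concerted [3,3] rearrangement of an O-allylic thiono compound to the S-allylic thiolo compound.

Open questions. Which of the two bonds, S9-C1 or O5-C2, moves further by the saddle point? Where does the saddle point lie between the two ends? What happens to the charge on O5? How high is the climb, and where does the step end?

At the transition state the reacting atoms form a ring of six atoms, S9, C8, O5, C2, C4 and C1, in a boat shape. The optimised structure has 2.67 Å for S9-C1 and 1.91 Å for O5-C2 at the transition state. Beside those stand an O5-C2 distance of 1.44 Å at the reactant end of the path and an S9-C1 distance of 1.85 Å at the product end of the path.

To turn lengths into progress, a convention: charges are IAO charges and bond orders are Wiberg bond orders in the IAO basis, at B3LYP-D3(BJ)/def2-SVP. On the breaking side, O5-C2 stands at 54% of its change in bond order at the transition state; on the forming side, S9-C1 stands at 27% of its change in bond order. As for the sequence, along the path O5-C2 changes before S9-C1. The overall count: the two forming and breaking bonds have made 40% of their change in bond order on average at the transition state, with a synchronicity of 0.66 at the transition state. The saddle point is central, and the path has a single stage. The saddle point has a single imaginary frequency of 369i cm-1, and of the stretching of the two forming and breaking bonds in the imaginary mode, O5-C2 makes up 75%.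

On the charge question, O5 carries -0.30 e on O5 at the reactant end of the path and -0.40 e on O5 at the transition state.

Now the energy question. The level here is ωB97M-V/def2-TZVP//B3LYP-D3(BJ)/def2-SVP in the gas phase and the kind of energy free energy (low modes after Grimme, 1 M), save where another is named; a barrier is measured from the minimum at the reactant end of the path. The calculation gives a barrier above the minimum at the reactant end of the path, in free energy (low modes after Grimme, 1 M) at ωB97M-V/def2-TZVP//B3LYP-D3(BJ)/def2-SVP in the gas phase that comes to 27.6 kcal/mol. The step closes with a -16.7 kcal/mol reaction energy between the minima at the two ends of the path, in free energy (low modes after Grimme, 1 M) at ωB97M-V/def2-TZVP//B3LYP-D3(BJ)/def2-SVP in the gas phase.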